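Two reactions as drawn, the methoxy member `CO[C:4]1=[CH:7][C@H:5]2[C:3](=O)[O:6][C@@H:8]1[C:1](Br)=[C:9]2C>>CO[c:4]1[cH:7][cH:5][c:9](C)[c:1](Br)[cH:8]1.O=[C:3]=[O:6]` and the methyl member `C[C:4]1=[CH:7][C@@H:5]2[C:3](=O)[O:6][C@H:8]1[C:1](Br)=[C:9]2C>>C[c:4]1[cH:7][cH:5][c:9](C)[c:1](Br)[cH:8]1.O=[C:3]=[O:6]`.

The two reactions shown share their class: either one, taken from left to right as drawn, is a retro-Diels-Alder loss of carbon dioxide from the bicyclic adduct of a 2-pyrone and an alkyne.

The same skeleton stands on the left-hand side of the methoxy member and of the methyl member: the bridgehead atoms C5 and C8 are joined by three bridges, namely the alkene C7-C4, the alkene C9-C1 with bromine on C1 and a methyl group on C9, and the ester bridge C3-O6 with its carbonyl on C3. The right-hand side of each holds two molecules, a substituted benzene and carbon dioxide. The bonds C5-C3 and C8-O6 are gone, and no pair of atoms is newly bonded. C3-O6 rises to a double bond, which gives carbon dioxide its two carbon-oxygen double bonds. C4, C7, C5, C9, C1 and C8 make up the benzene ring: the drawn single bonds C5-C7, C5-C9, C4-C8 and C8-C1 gain double-bond character, and the double bonds C7-C4 and C9-C1 become ring bonds of that benzene. The one group changed is the group on C4: methoxy in the methoxy member, methyl in the methyl member. On the left-hand side it sits on the alkene carbon C4, next to C8, which loses O6, and two bonds from C5. On the right-hand side it sits on the same C4, a ring atom of the benzene, next to C8.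

The reaction energies compared come from the single level B3LYP-D3(BJ)/def2-SVP, for the gas phase; both reaction energies are defined alike: the difference between the separate, relaxed molecules of the two sides, with the left-hand side subtracted; the same structures, optimised at B3LYP-D3(BJ)/def2-SVP, are used for both kinds of energy, and the harmonic frequencies come from that level; reaction energies are ranked with their signs, the more negative being the lower, and not ranked at 1.0 kcal/mol or less apart; in the free energies the temperature is 298.15 K and each molecule is an ideal gas at 1 atm; one molecule ends as two in both reactions: translation and rotation are gained at the cost of vibration, a gain of entropy that the free energy counts and the electronic energy does not.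

Taken in electronic energy, the reaction energy is -44.3 kcal/mol in the methoxy member's case and -44.3 kcal/mol in the methyl member's: to the tenth the two values agree, too close to call.

The reaction energies in free energy are -57.9 kcal/mol (the methoxy member) and -59.2 kcal/mol (the methyl member), so that the methyl member lies 1.3 kcal/mol lower.

On paper, the methyl member's reaction forwards and the methoxy member's backwards add up to an exchange, whose energy is the methyl member's reaction energy less the methoxy member's.

The step from electronic energy to free energy changes the reaction energy of the methoxy member by -13.6 kcal/mol and that of the methyl member by -14.9 kcal/mol; that takes the difference from 0.0 kcal/mol to -1.3 kcal/mol: a change of 1.3 kcal/mol.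

In this class, where 326 pairs of 245 reactions are counted, a reaction energy shifts by 13.4 kcal/mol in the median, a difference by 0.4 kcal/mol (sizes only); eight in ten differences change by 0.8 kcal/mol at most; a lower member can be named in electronic energy in 247 pairs: in free energy the same member is lower in 213, the other in none, and the call is too close in 34; this pair was itself counted.

Looking ahead to the next pair of this class, take the difference as it stands in electronic energy and use that value in free energy: eight pairs out of ten stay within 0.8 kcal/mol; the lower member stays the lower in 213 of 247 pairs that can be ranked; single reaction energies are shifted at least twice as much, 13.4 kcal/mol against 0.4 kcal/mol in the median; agreement between the two settings is counted; the accuracy of the harmonic treatment is a separate matter.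

For this pair the rule is off by 1.3 kcal/mol, a miss outside the 0.8 kcal/mol that covers eight pairs in ten; no ranking can be given in electronic energy; in free energy the methyl member is the lower.

How often such an estimate holds was counted on some computed cases of the class; for further cases it may hold less often.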